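`Clc1ccc([C:2]([CH:10]=[C:6]=[O:7])=[O:4])cc1.CO[C:1]#[CH:3]`

A para-chlorophenyl group and a ketone oxygen sit on C2, a methoxy group sits on C1, and one hydrogen sits on each of C10 and C3 in the reaction `Clc1ccc([C:2]([CH:10]=[C:6]=[O:7])=[O:4])cc1.CO[C:1]#[CH:3]>>CO[c:1]1[o:4][c:2](-c2ccc(Cl)cc2)[cH:10][c:6](=[O:7])[cH:3]1`. As drawn, from left to right, this step is a [4+2] cycloaddition of an alpha-oxoketene with an alkyne to a 4H-pyran-4-one. The alpha-oxoketene `Clc1ccc([C:2]([CH:10]=[C:6]=[O:7])=[O:4])cc1` contains a chain of four atoms: O4 is double-bonded to C2, C2 is single-bonded to C10, and C10 is double-bonded to the ketene carbon C6, which also bears O7. The alkyne `CO[C:1]#[CH:3]` supplies C1 and C3, joined by a triple bond, with C3 at the terminal position. Two bonds form: O4-C1 joins the ketone oxygen of one molecule to the oxygen-substituted alkyne carbon of the other, and C6-C3 joins the ketene carbon to the terminal alkyne carbon. O4-C2 drops to a single bond, and C10-C6 drops to a single bond as well. C2-C10 rises to a double bond. C1-C3 changes from a triple bond to a double bond. The product `CO[c:1]1[o:4][c:2](-c2ccc(Cl)cc2)[cH:10][c:6](=[O:7])[cH:3]1` contains a six-membered ring in which O4 stands between C1 and C2, and C6, bearing O7, stands between C3 and C10. Every barrier here is an electronic energy at B3LYP-D3(BJ)/def2-SVP; nothing was optimised in a solvent model: the gas-phase geometries are kept, and the energy in such a model is computed on them as they are; the zero of every barrier is the separated molecules. This step's barrier stands at 2.7 kcal/mol in the gas phase and at 4.3 kcal/mol in a conductor-like polarizable continuum model of toluene: the change of medium shifts the barrier by +1.6 kcal/mol. Looking at all 277 counted steps of this class, a median shift of +1.4 kcal/mol is found, and a span of +0.8 kcal/mol to +1.8 kcal/mol for eight of ten; this step, itself counted, lies within that span. With a further step of the class in view, to get the barrier in the conductor-like model of toluene, add 1.4 kcal/mol to the one in the gas phase, the margin being 0.6 kcal/mol (so far does the span reach from its median); the margin is as wide as the shift scatters in the class and says nothing of a model's accuracy. Worked through for this step, 2.7 kcal/mol plus 1.4 kcal/mol equals 4.1 kcal/mol; in the conductor-like model of toluene the calculation finds 4.3 kcal/mol, and that leaves 0.2 kcal/mol, inside the margin; without the 1.4 kcal/mol of the rule the gap is 1.6 kcal/mol.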